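How high is the barrier in `COC(=O)[C@@:2]12[C@@H]([Se]C)C[C@@H:4]([CH:3]=[CH:6]1)[O:5][C:9]2=O>>COC(=O)[C:2]1=[CH:6][CH:3]=[CH:4]C[C@@H]1[Se]C.O=[C:9]=[O:5]`, and how far have the two breaking bonds come at its transition state?

Let us begin with what the forecaster could see, and what not. It saw the structures, the bonds that change, the level and the medium; it saw no number from the calculation.

The step drawn here, read from left to right, is a retro-Diels-Alder loss of carbon dioxide from the bicyclic adduct of a 2-pyrone and an alkene.

Read the drawing with me. C2 is a quaternary carbon: it carries the ester group and is bonded to C6, to C9 and to the carbon with the methylselanyl group. C4 is bonded to C3, to a methylene carbon and to O5. O5 and C9 form the bridge between C4 and C2. C2-C9 and C4-O5 break, and the bridge leaves as carbon dioxide. O5-C9 rises to a double bond. In the six-membered ring that remains, C2-C6 and C3-C4 each rise to a double bond, and C6-C3 drops to a single bond.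

From these structures the forecaster reasoned that a very stable small molecule and a conjugated diene should make the step strongly downhill. That pull should keep the barrier in check and the transition state midway. The forecaster expected the ester group and the C6 end of the alkene to stabilise the developing p orbital at C2. It reasoned that C2-C9 should therefore be the bond stretched farther. It thought carbon-oxygen bonds shorter and stiffer, and it judged that O5 had no comparable help. C4-O5 should therefore sit at the shorter separation. The forecaster concluded with one figure for the barrier, one distance for each breaking bond and a central transition state.

Now to what the calculation gives. Barriers are counted from the minimum at the reactant end of the path; unless something else is named they are given in electronic energy, in the gas phase, at ωB97M-V/def2-TZVP//B3LYP-D3(BJ)/def2-SVP. For this step the climb comes to a barrier of 35.6 kcal/mol in electronic energy above the minimum at the reactant end of the path at ωB97M-V/def2-TZVP//B3LYP-D3(BJ)/def2-SVP in the gas phase. The blind forecast of 28.0 kcal/mol for the barrier in electronic energy above the minimum at the reactant end of the path at ωB97M-V/def2-TZVP//B3LYP-D3(BJ)/def2-SVP in the gas phase lies 7.6 kcal/mol under the calculated value. The whole step carries a -11.4 kcal/mol reaction energy in electronic energy between the minima at the two ends of the path at ωB97M-V/def2-TZVP//B3LYP-D3(BJ)/def2-SVP in the gas phase.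

Next, the distances. The optimised structures begin with C2-C9 measuring 1.55 Å at the reactant end of the path. Next on the path comes C2-C9 measuring 1.86 Å at the transition state. The forecast of 2.30 Å for C2-C9 is 0.44 Å longer than the calculated value. The carbon-oxygen bond starts from C4-O5 measuring 1.45 Å at the reactant end of the path. Further along the path stands C4-O5 measuring 2.10 Å at the transition state. The forecast of 2.02 Å for C4-O5 is 0.08 Å shorter than the calculated value and counts as a hit. But the forecast that C2-C9 would be stretched farther, with C4-O5 at the shorter separation, does not hold.

Distances alone leave open how far each bond has come, and bond orders speak to that. Here by bond order is meant the Wiberg bond order in the IAO basis, by charge the IAO charge, at B3LYP-D3(BJ)/def2-SVP. The bond order of C2-C9 at the transition state, 0.53, is larger than that of C4-O5, 0.30. C2-C9 has covered 41% of the way to its product bond order at the transition state, and C4-O5 has covered 66% of the way to its product bond order. At the transition state, C4-O5 is further along than C2-C9, and along the path C4-O5 changes before C2-C9. Around the ring, the calculation places C2-C6 with a bond order of 1.22 at the transition state, C3-C4 with a bond order of 1.37 and C6-C3 with a bond order of 1.50. In the departing fragment stands O5-C9 with a bond order of 1.51. The path runs in one stage. On average the two breaking bonds stand at 54% of their change in bond order at the transition state, with a synchronicity of 0.76 at the transition state. The blind forecast that the transition state would be central holds: the transition state is central.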